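`C[N:5]=[N+:4]=[N-:7].CC(=O)O[C:1]1=[CH:3]CCC1`

The bonds at stake are N5-C1 and N7-C3, which have to be made, and the double bonds N5-N4 and C1-C3, which have to give way, all in this drawn reaction: `C[N:5]=[N+:4]=[N-:7].CC(=O)O[C:1]1=[CH:3]CCC1>>CC(=O)O[C@:1]12CCC[C@H:3]1[N:7]=[N:4][N:5]2C`.

The step drawn here, read from left to right, is a 1,3-dipolar cycloaddition of an azide to an alkene.

The azide is methyl azide, `C[N:5]=[N+:4]=[N-:7]`, a chain of three nitrogens. N5 carries the methyl group and is bonded to N4, the central nitrogen, which bears the formal plus charge. N7 stands at the open end of the chain and bears the formal minus charge. The alkene is cyclopentenyl acetate, `CC(=O)O[C:1]1=[CH:3]CCC1`, a five-membered carbon ring with one double bond, C1-C3, and three methylene groups. The two ends of that double bond are different as drawn. C1 carries the acetate oxygen and no hydrogen, while C3 carries one hydrogen.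

As drawn, the methyl-bearing N5 bonds to the acetate-bearing C1, and the open end N7 bonds to C3. N5-C1 and N7-C3 both form in the same step. N5-N4 drops to a single bond, and C1-C3 drops to a single bond. Between N4 and N7 the drawing shows a double bond on both sides of the arrow, and the formal charges on N4 and N7 are gone on the right.

The product is `CC(=O)O[C@:1]12CCC[C@H:3]1[N:7]=[N:4][N:5]2C`. What is new in it is a five-membered ring of three nitrogens and two carbons, a triazoline, fused to the carbocycle through C1-C3. C1 now bears the acetate oxygen and N5, C3 bears its hydrogen and N7, and N5 keeps its methyl group. C1 and C3 are both drawn as stereocentres.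

Electronic energies in the gas phase, barriers from the separated molecules; both levels on geometries from B3LYP-D3(BJ)/def2-SVP.

This step's barrier is 10.5 kcal/mol at B3LYP-D3(BJ)/def2-SVP and 15.3 kcal/mol at B3LYP-D3(BJ)/def2-TZVP: it moves by +4.8 kcal/mol.

In its class, 443 steps computed alike, the same change comes to +4.2 kcal/mol in the median and to between +3.4 kcal/mol and +5.3 kcal/mol in eight of ten: this step lies inside that span.

The barrier at B3LYP-D3(BJ)/def2-SVP with the class's median added came within 1.1 kcal/mol of the barrier at B3LYP-D3(BJ)/def2-TZVP in eight of ten or more of these steps: allow for as much on a next step of the class.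

For this step too the sum came within the allowance: 14.7 kcal/mol, 0.6 kcal/mol from its barrier at B3LYP-D3(BJ)/def2-TZVP.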